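`[BH3-:3][NH3+:4].C[C:7](C)=[N:6]c1ccccc1Cl>>[BH2:3][NH2:4].C[CH:7](C)[NH:6]c1ccccc1Cl`

`[BH3-:3][NH3+:4].C[C:7](C)=[N:6]c1cccc(F)c1>>[BH2:3][NH2:4].C[CH:7](C)[NH:6]c1cccc(F)c1`

The two reactions drawn here belong to one class: read from left to right, each is a transfer of two hydrogens from an amine borane to an imine.

The 2-chlorophenyl member and the 3-fluorophenyl member start from one and the same amine borane: B3 is bonded to N4, B3 carries three hydrogens, H3 among them, and N4 carries three hydrogens, H4 among them, with a formal negative charge on B3 and a formal positive charge on N4. The partner in each is an imine, in which C7 bears two methyl groups and a double bond to N6, and N6 bears a substituted phenyl ring. In both reactions two bonds form, H4-N6 and H3-C7, and two bonds break, H4-N4 and B3-H3. H4 thus passes from N4 to N6, H3 passes from B3 to C7, and C7-N6 drops to a single bond. The one change lies in the ring on N6, an atom that gains a bond. In the 2-chlorophenyl member a chlorine stands on the ring carbon adjacent to the carbon bonded to N6; in the 3-fluorophenyl member a fluorine stands one ring carbon further round. Each halogen is thus further off, on neither a reacting atom nor a neighbour of one. The products are aminoborane, in which B3 and N4 each keep two hydrogens, and, for each member, a secondary amine in which N6 bears the former H4 and the ring and C7 bears the former H3 and the two methyl groups.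

The kind of energy and the medium stay the same throughout: electronic energy, in the gas phase; for either member a barrier is the height above the separated molecules; both levels are asked on one set of geometries, optimised at B3LYP-D3(BJ)/def2-SVP; two barriers that lie 1.0 kcal/mol or less apart count as too close to call.

The 2-chlorophenyl member's barrier stands at 12.4 kcal/mol and the 3-fluorophenyl member's at 10.9 kcal/mol at M06-2X/def2-TZVP: the 3-fluorophenyl member has the lower one, by 1.5 kcal/mol.

At ωB97M-V/def2-TZVP, the 2-chlorophenyl member has a barrier of 14.4 kcal/mol and the 3-fluorophenyl member one of 12.6 kcal/mol; the gap is 1.8 kcal/mol, and the lower barrier is the 3-fluorophenyl member's.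

From M06-2X/def2-TZVP to ωB97M-V/def2-TZVP the 2-chlorophenyl member's barrier moves by +2.0 kcal/mol and the 3-fluorophenyl member's by +1.7 kcal/mol: the gap (the 3-fluorophenyl member's barrier less the 2-chlorophenyl member's) goes from -1.5 kcal/mol to -1.8 kcal/mol and so moves by 0.3 kcal/mol.

Over 148 counted pairs, made of 122 reactions of this class, barriers move by 1.8 kcal/mol in the median, gaps by 0.3 kcal/mol, each taken without its sign; in eight of ten pairs the gap moves by 0.6 kcal/mol at most; 90 of the pairs have a gap that is called at M06-2X/def2-TZVP: at ωB97M-V/def2-TZVP the order is kept in 80 of these, turned round in none and too close to call in 10; this pair is one of those counted.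

As for a further pair of this class, the gap at ωB97M-V/def2-TZVP is estimated as the gap at M06-2X/def2-TZVP, plus or minus 0.6 kcal/mol in eight cases of ten; a barrier by itself moves by 1.8 kcal/mol in the median, at least twice as far as a gap (0.3 kcal/mol); these numbers leave aside how near either level comes to the truth.

For this pair the gap's move is 0.3 kcal/mol: within the 0.6 kcal/mol of eight in ten; and the order stands: the lower barrier is the 3-fluorophenyl member's at M06-2X/def2-TZVP and at ωB97M-V/def2-TZVP.

How often such an estimate holds was counted on some computed cases of the class; for further cases it may hold less often.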